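Notes to self on this step. In `[H]/[N:2]=[C:9](/C)[C:3](=[O:6])[NH:8]O>>C[C:9]([NH:2][NH:8]O)=[C:3]=[O:6]`, C9 carries a methyl group and a double bond to N2, and N2 bears one hydrogen. C9 is also joined to the carbonyl carbon C3, whose other neighbour is N8. The C3, O6, N8 end of the molecule is a hydroxamic acid unit, with one hydrogen and a hydroxyl group on N8. In this step a nitrogen-nitrogen bond forms, a carbon-nitrogen bond breaks, a carbon-carbon single bond becomes a double bond and a carbon-nitrogen double bond becomes a single bond; the steps of its class, steps that start from one molecule, taken from a public data set and computed anew, all share this pattern of bonds between the same elements. The class takes in which changing bonds share an atom and leaves out all else in a structure; in size the members go up to 9 non-hydrogen atoms.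

Everything happens inside this one open-chain molecule. N8 changes partner: N8-C3 breaks and N8-N2 forms, and C3 and N2 are the two atoms flanking C9. C9-N2 drops to a single bond and C3-C9 rises to a double bond. At the saddle point N2, C9, C3 and N8 form a four-membered ring, and O6 lies outside it. New in the product is a ketene end, with C3 double-bonded to both C9 and O6, and a chain of two linked nitrogens. C9 now bears the methyl group and N2 by a single bond; N2 bears N8 and one hydrogen, and N8 bears a hydrogen and the hydroxyl group.

The two barriers told here count from the minimum at the reactant end of the path; in this class one molecule passes through the saddle point; all at B3LYP-D3(BJ)/def2-SVP, geometries and harmonic frequencies too, as an ideal gas at 298.15 K and 1 atm. Three terms lead from the electronic barrier to the free energy of activation: zero-point energy, thermal enthalpy, and minus the temperature times the entropy, each as a change. For this step the calculation gives 77.8 kcal/mol in electronic energy and 77.0 kcal/mol in free energy: its correction is -0.8 kcal/mol. Over 56 counted steps of the class: a median correction of -1.5 kcal/mol, -2.5 kcal/mol to -0.6 kcal/mol for four in five; this step's correction lies inside that range. The rule to carry over: electronic barrier less 1.5 kcal/mol gives the barrier in free energy, within 1.0 kcal/mol for at least four in five counted steps. For this step the median correction gives 76.3 kcal/mol, the computed barrier 77.0 kcal/mol: a gap of 0.7 kcal/mol, inside the margin.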